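The bonds that have to be broken in `COC(=O)[C:2]1=[CH:9][C@H:1]2C[C@@H](c3ccoc3)[C@@H:4]1[O:3][C:7]2=O>>COC(=O)[C:2]1=[CH:4][C@H](c2ccoc2)C[CH:1]=[CH:9]1.O=[C:7]=[O:3]` are C1-C7 and C4-O3, and none has to be made: how high is the barrier of this step, and where does it stand among steps of its kind?

The step drawn here, read from left to right, is a retro-Diels-Alder loss of carbon dioxide from the bicyclic adduct of a 2-pyrone and an alkene.

The reactant is a bicyclic lactone with C1 and C4 as bridgeheads, each bearing one hydrogen. Three bridges of two atoms join them: C9 and C2, linked by a double bond; a methylene carbon and a methine carbon; and the lactone unit C7 and O3, with C7 on C1 and O3 on C4. The carbon bridges and the bridgeheads make a six-membered carbocycle. C2 bears the methyl ester group and C9 a hydrogen. The methine carbon stands next to C4 and bears a furan ring, bound through a carbon that is not adjacent to the furan oxygen. C7 also carries a carbonyl oxygen. When C1-C7 and C4-O3 break, C7 leaves with O3 and its carbonyl oxygen as carbon dioxide, and O3-C7 rises to a double bond. In the carbocycle, C1-C9 rises to a double bond, C2-C4 rises to a double bond, and C9-C2 drops to a single bond. The product is a cyclohexadiene: C1 and C4 are the ends of its diene, each with one hydrogen, and the ester group stands on C2, an inner carbon of that diene.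

Geometries from B3LYP-D3(BJ)/def2-SVP; on them electronic energies in the gas phase, barriers from the reactant at its lowest located minimum. This step's barrier reads 31.8 kcal/mol at B3LYP/def2-SVP and 33.0 kcal/mol at B3LYP-D3(BJ)/def2-SVP, a move by +1.2 kcal/mol. In its class, 244 steps computed alike, the same change comes to -0.3 kcal/mol in the median and to between -0.7 kcal/mol and +0.2 kcal/mol in eight of ten: this step lies over the upper end of that span. The class's median move is small, -0.3 kcal/mol, so it is the allowance that counts; for a next step computed alike expect the barrier at B3LYP-D3(BJ)/def2-SVP within 0.5 kcal/mol of its barrier at B3LYP/def2-SVP plus the class's median: eight of ten or more of the counted steps lay inside. With nothing added this step's barriers at B3LYP/def2-SVP and at B3LYP-D3(BJ)/def2-SVP lie 1.2 kcal/mol apart; the class's median added gives a sum of 31.5 kcal/mol, 1.5 kcal/mol away: outside the allowance; for this one step adding the median widens the miss. The 244 steps counted include this step.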